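`[Pd:5]([C@H:1](C(OC)=O)[CH2:3]c1cc2c([nH]c(C)c(-c3c(C)cc(cc3)C)c2=O)cc1OC)(<-[P:4](C(C)(C)C)(C)C(C)(C)C)[Br:2]`

Begin with what stays put: the quinolone ring with its methoxy group, its methyl and its dimethylphenyl ring, and the methyl ester on C1, all come through this step untouched. Here is the step, with C1 carrying the ester and C3 carrying the quinolone ring: `[Pd:5]([C@H:1](C(OC)=O)[CH2:3]c1cc2c([nH]c(C)c(-c3c(C)cc(cc3)C)c2=O)cc1OC)(<-[P:4](C(C)(C)C)(C)C(C)(C)C)[Br:2]>>[PdH:5]<-1([Br:2])(<-[P:4](C(C)(C)C)(C(C)(C)C)C)<-[CH:1](C(OC)=O)=[CH:3]1c1cc2c(=O)c(c(C)[nH]c2cc1OC)-c1ccc(C)cc1C` What are you looking at? As drawn, the step is a beta-hydride elimination at palladium. What does the metal hold? At the start Pd5 holds di-tert-butylmethylphosphine and bromide. Though it is not drawn, at the start H3 and C3 are already held by Pd5, an agostic contact. And where does the hydrogen go? In the drawing Pd5-H3 forms while C3-H3 breaks; C3 joins Pd5 as part of the bound alkene. Both geometries and energies rest on OrbMol v2, a neural network potential.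

The forecaster saw the drawing, the type of step and a note on the start, and no number. It reasoned that the start already lay far along the path, with H3 leaning on Pd5, and that the step needed only a small rotation and a transfer of hydrogen. It placed the contact opposite bromide, a weak opposing ligand, which left the incoming hydride no strong donor to compete with across the metal, and it judged that the phosphine added little hindrance, because the motion stayed in the plane. It reckoned that the electron-rich aryl ring on C3 helped the hydride leave by carrying developing positive character, while the ester on C1 strengthened the bond to Pd5 and resisted the change, yet also gave a conjugated alkene that accepted back-donation well. From this it expected a low barrier. It then weighed the lost agostic contact against the new metal-hydride bond, noted an alkene held imperfectly beside the bulky phosphine, and expected the step to end mildly uphill. An uphill step suggested to it a fairly late saddle point, with the new bond from Pd5 to H3 near its final length and the bond from C3 to H3 substantially broken.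

Keep those reasons in mind as you turn to the calculation. OrbMol v2 approximates ωB97M-V/def2-TZVPD, and a small network taught at that level on similar steps corrected the electronic energies. How much does the step cost you? Barriers start from the starting form, as gas-phase electronic energy. The computation shows a climb of 3.4 kcal/mol to the saddle point. One starting conformer stands behind the barrier. On the barrier the forecaster named 5.0 kcal/mol, which is 1.6 kcal/mol too high. And the end of the step? Counted from the start, the final form is 1.8 kcal/mol higher. The guess for end minus start, 3.0 kcal/mol, was 1.2 kcal/mol too high. One barrier of the step, forward or back, is near the error of the method. Electronic energies include no zero-point energy, and a hydrogen moves in this step.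

How far has the hydrogen travelled at the saddle point? C3-H3 runs from 1.21 Å in the first minimum to 1.68 Å in the transition state. The guess of 1.50 Å for C3-H3 at the transition state came out 0.18 Å too short. Pd5-H3 is 1.55 Å in the transition state and 1.52 Å in the second minimum. The guess for Pd5-H3 at the saddle, 1.60 Å, lay 0.05 Å too long. What do the other atoms do meanwhile? Follow the remaining bonds around the metal and from C1 to C3. Pd5-C3 is 2.27 Å in the first minimum and 2.24 Å in the transition state. Pd5-C1 goes from 2.05 Å through 2.16 Å in the transition state to 2.27 Å. C1-C3 goes from 1.49 Å through 1.41 Å in the transition state to 1.37 Å. Pd5-Br2 stands at 2.49 Å in the transition structure, against 2.44 Å in the first minimum and 2.53 Å in the second minimum. In the first minimum Pd5-P4 is 2.37 Å, at the transition state 2.32 Å, in the second minimum 2.28 Å. And the alkene itself? The bound alkene ends with its two groups on opposite sides of the double bond. At the start C1 stands across Pd5 from P4, at the end the former H3 from Br2; forms with the ligands rearranged were not examined.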